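`N#C[CH2:5][C:4](O)(O)[C-:1]=[NH2+:7]`

On C4 sit two hydroxyl groups and the methylene carbon C5, which bears the cyano group, and next to C4 stands C1, double-bonded to the nitrogen N7: `N#C[CH2:5][C:4](O)(O)[C-:1]=[NH2+:7]>>N#C[CH2:5][C:1]([NH2:7])=[C:4](O)O`.

In this step, as in every member of its class, a carbon-carbon bond forms, a carbon-carbon bond breaks, a carbon-carbon single bond becomes a double bond and a carbon-nitrogen double bond becomes a single bond; the members are steps that start from one molecule, all from a public data set and recomputed here. The class takes in which changing bonds share an atom and leaves out all else in a structure; in size the members go up to 9 non-hydrogen atoms.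

The reactant is an open chain, with no ring in its drawing. C4 has four single bonds, to the two oxygens, to C5 and to C1. C1 has two neighbours, C4 and N7, and is drawn with a formal negative charge. N7 bears two hydrogens and the formal positive charge, so the molecule as a whole is neutral. C5 bears two hydrogens and is joined, besides C4, to the carbon of the cyano group.

In the same step C5-C1 forms and C5-C4 breaks: one carbon, C5, exchanges its partner C4 for C1. C1-N7 drops to a single bond, and C4-C1 rises to a double bond. Both formal charges are gone in the product `N#C[CH2:5][C:1]([NH2:7])=[C:4](O)O`. C1 now bears C5, an amino group on N7 and the new double bond to C4, and C4 bears the two hydroxyl groups on that double bond.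

One level throughout, B3LYP-D3(BJ)/def2-SVP, geometries and harmonic frequencies included; 298.15 K, an ideal gas at 1 atm; in this class one molecule passes through the saddle point; each barrier is taken from the minimum at the reactant end of the path. A Gibbs free energy of activation adds to the electronic barrier the changes in zero-point energy, thermal enthalpy and, times minus the temperature, entropy. This step's barrier is 28.1 kcal/mol in electronic energy and 26.7 kcal/mol in free energy: a correction of -1.4 kcal/mol. Among 114 steps of this class the correction runs from -2.2 kcal/mol to -0.5 kcal/mol in four cases of five, with -1.3 kcal/mol as its median; the step told here lies inside that range. A margin of 0.9 kcal/mol around the electronic barrier less 1.3 kcal/mol took in at least four in five of these steps: keep it for a further step. 28.1 kcal/mol less 1.3 kcal/mol leaves 26.8 kcal/mol; computed: 26.7 kcal/mol; the gap, 0.1 kcal/mol, lies inside the margin.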